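`COC(=O)c1cccc[c:7]1[O:2][C:1](C)=[S:9]>>COC(=O)c1cccc[c:7]1[S:9][C:1](C)=[O:2]`

`C[C:1](=[S:9])[O:2][c:7]1ccccc1Oc1ccccc1>>C[C:1]([S:9][c:7]1ccccc1Oc1ccccc1)=[O:2]`

Read from left to right, both reactions drawn here are of one class: each is a 1,3 shift of an aryl group from oxygen to sulfur in O-aryl thiono compounds.

What stays the same in the methoxycarbonyl member and the phenoxy member is the reacting chain of four atoms. In each reactant a benzene ring carries the oxygen O2 at its ring carbon C7. O2 is bonded in turn to C1, a carbon that bears a methyl group and a double bond to the sulfur S9. The same changes are drawn in both reactions: the bond C7-S9 forms and the bond C7-O2 breaks. Within the chain, O2-C1 rises to a double bond and C1-S9 drops to a single bond. The methyl group stays on C1, and the benzene ring stays intact.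

One group differs between the two reactions. It stands on the ring carbon bonded to C7, next to the atom at which one bond forms and another breaks, and it is attached to none of the four reacting atoms. In the methoxycarbonyl member this ring carbon carries an ester group, joined through its carbonyl carbon. In the phenoxy member it carries an oxygen that links the ring to a second benzene ring.

Each product has S9 bonded to both C7 and C1, with O2 as the carbonyl oxygen on C1. It is a thioester: an acetyl group on sulfur, with that sulfur on the substituted ring.

Both media use one set of geometries, optimised in the gas phase; a gap is called only where it is larger than 1.0 kcal/mol; the numbers compared are electronic energies at B3LYP-D3(BJ)/def2-SVP; the two barriers have the same kind of zero: the reactant at its lowest located minimum. The methoxycarbonyl member's barrier stands at 39.2 kcal/mol and the phenoxy member's at 41.9 kcal/mol in the gas phase; the methoxycarbonyl member's is the lower by 2.7 kcal/mol. The methoxycarbonyl member comes to a barrier of 39.4 kcal/mol in a conductor-like polarizable continuum model of acetonitrile, the phenoxy member to one of 42.2 kcal/mol; the methoxycarbonyl member's is the lower by 2.8 kcal/mol. With the change of medium the methoxycarbonyl member's barrier moves by +0.2 kcal/mol and the phenoxy member's by +0.3 kcal/mol; with its sign, as the phenoxy member's barrier less the methoxycarbonyl member's, the gap reads +2.7 kcal/mol and then +2.8 kcal/mol: a move of 0.1 kcal/mol. With 43 pairs of 48 reactions of this class counted, a barrier's move has a median size of 0.3 kcal/mol, a gap's move one of 0.1 kcal/mol, and eight of ten gaps move by no more than 0.4 kcal/mol; counted over the 13 pairs whose gap is called in the gas phase: the same order in the conductor-like model of acetonitrile in 13, the other order in none, too close to call in none; this pair is one of those counted. When a further pair of the class is taken up, take the gap in the gas phase as the estimate of the gap in the conductor-like model of acetonitrile, usually to within 0.4 kcal/mol; a single barrier is another matter: its median move, 0.3 kcal/mol, is at least twice the gap's, 0.1 kcal/mol; how true the continuum model is lies outside these numbers. For this pair the gap's move is 0.1 kcal/mol: within the 0.4 kcal/mol that covers eight cases of ten; the pair's order holds: the methoxycarbonyl member has the lower barrier in the gas phase and in the conductor-like model of acetonitrile.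

How often such an estimate holds was counted on some computed cases of the class; for further cases it may hold less often.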